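How far off was the blind forecast for this step, in its barrier and in the two bonds that change at the saddle point?

The forecaster could see the structures, the bonds that change, the level and the medium, and it could see no number of the calculation. The reaction in front of it was `c1([c:4]([cH:5][c:1]2c(c1)C(C)(CO2)C)[O:2][C:10](C)(C)[CH:7]=[CH2:3])C(N1Cc2ccccc2C1)=O>>C12=[C:1]([C@@H:5]([C:4](=[O:2])C(C(=O)N3Cc4ccccc4C3)=C1)[CH2:3][CH:7]=[C:10](C)C)OCC2(C)C`.

The drawing shows the Claisen rearrangement of an allyl aryl ether.

In the reactant O2 links C4 of the benzene ring to C10, and C10 carries two methyl groups and a vinyl group made of C7 and C3. C5 is the ring carbon between C4 and C1, and it bears a hydrogen. In the product C3 is bonded to C5, O2 is a carbonyl oxygen on C4, C3-C7 has dropped to a single bond, and C7 and C10 share a double bond. C3-C5 forms and C10-O2 breaks.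

The forecaster reasoned that loss of the benzene ring in the dienone would push the barrier up. It judged that the two methyl groups on C10 would weaken the carbon-oxygen bond and favour positive character at C10, which should bring the barrier down again. The forecaster assumed that the ring oxygen on C1 would enrich C5 and help a little.

For the geometry, the forecaster pictured breaking of the carbon-oxygen bond ahead of making of the new carbon-carbon bond. It reasoned that the tertiary centre would let C10-O2 stretch beyond its value in a simple allyl ether. It argued that C3-C5 should stay long because the ring would resist giving up its benzene character until the cleavage had gone far.

Now for the calculation. OrbMol v2 (a neural network potential) yielded the geometries and energies. Barriers start from the minimum at the start of the path, in gas-phase electronic energy.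

On the height of this step, the calculation arrives at a barrier of 31.3 kcal/mol. The blind guess of 29.0 kcal/mol for the barrier came out 2.3 kcal/mol too low. The product comes with a reaction energy of 7.8 kcal/mol, from one end of the path to the other. One starting conformer underlies the barrier.

Let us look next at the bonds. GFN2-xTB gave the bond orders, of Wiberg's kind. Around the ring, the saddle point shows a C4-C5 bond order of 1.18 in the transition structure, a C5-C1 bond order of 1.25 and an O2-C4 bond order of 1.44. In the allyl unit it shows a C7-C10 bond order of 1.40 and a C3-C7 bond order of 1.49. The two bonds that the reaction makes and breaks come with a C3-C5 bond order of 0.33 and a C10-O2 bond order of 0.26.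

Lengths are the last question. For the forming bond, the computation returns C3-C5 measuring 1.57 Å at the path's product end and C3-C5 measuring 2.18 Å at the transition state. The forecast of 2.50 Å for C3-C5 came out 0.32 Å too long. The breaking bond shows C10-O2 measuring 1.46 Å in the path's first minimum and C10-O2 measuring 2.14 Å at the saddle. The guess of 2.25 Å for C10-O2 turned out 0.11 Å too long. The potential approximates ωB97M-V with def2-TZVPD. A correction fitted to DFT on related steps lowered the energy of the saddle point by three tenths of a kcal/mol.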